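`O=[N+]([O-])c1ccc([C:1]2([C:2](=[O:9])[N-:4][Br:3])CC2)cc1`

Three bonds have to change in this step: C1-N4 forms, C1-C2 breaks and N4-Br3 breaks. You can read all three off the reaction as drawn: `O=[N+]([O-])c1ccc([C:1]2([C:2](=[O:9])[N-:4][Br:3])CC2)cc1>>O=[N+]([O-])c1ccc([C:1]2([N:4]=[C:2]=[O:9])CC2)cc1.[Br-:3]`. As drawn, from left to right, this step is a Hofmann rearrangement of an N-haloamide anion to an isocyanate and a halide ion.

Take the reactant atom by atom. The left side holds a saturated three-membered ring and a benzene ring with a nitro group on it. C1 is a member of the saturated ring, and it also carries the benzene ring and C2. C2 is the carbonyl carbon, double-bonded to O9 and single-bonded to N4. N4 bears the formal negative charge, and Br3 is bonded to N4.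

Go to the right side. N4 is now bonded to C1, C2-N4 rises to a double bond, and O9 stays on C2, which gives the isocyanate group. The formal negative charge stands on Br3, a bromide ion. So C1 has moved from C2 to N4, and it keeps its ring and its benzene ring.

The drawing leaves two things open: how high the path goes, and how the bonds share it out. For the numbers, take this convention. The setting, unless another is named: electronic energy, B3LYP-D3(BJ)/ma-def2-SVP (with p functions on hydrogen), a conductor-like polarizable continuum model of water, with a barrier measured from the minimum at the reactant end of the path; the geometries were optimised in that medium too. Bond orders are Wiberg bond orders in the IAO basis and charges are IAO charges.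

Walk along the path now, and keep your eye on N4 and its bonds to Br3 and C1. 26% of the way along the stretch of the path in which the bonds change, the electronic energy at B3LYP-D3(BJ)/ma-def2-SVP (with p functions on hydrogen) in a conductor-like polarizable continuum model of water lies 13.8 kcal/mol above the minimum at the reactant end of the path; C1-N4 measures 2.11 Å (bond order 0.19), C1-C2 measures 1.64 Å (0.68), N4-Br3 measures 2.47 Å (0.49).

Where does the transition state lie? The transition state is reached at 33% of the stretch of the path in which the bonds change. How high is it? The calculation gives a 15.0 kcal/mol barrier at B3LYP-D3(BJ)/ma-def2-SVP (with p functions on hydrogen) in a conductor-like polarizable continuum model of water, in electronic energy, above the minimum at the reactant end of the path. Beside it stands an 18.7 kcal/mol barrier at ωB97M-V/def2-TZVP//B3LYP-D3(BJ)/ma-def2-SVP (with p functions on hydrogen) in a conductor-like polarizable continuum model of water, in electronic energy, above the minimum at the reactant end of the path. And how far have the bonds moved there? The three forming and breaking bonds have made 43% of their change in bond order at the transition state, on average: by that measure (under 40% early, over 60% late) it is central; where it lies on the way, in per cent of the stretch, is another measure.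

The path has a single stage. Do the three bonds change together, or one after the other? Along the path C1-N4 lags behind N4-Br3. Each bond has its own mark on the stretch. N4-Br3 is half changed at 27% of the stretch of the path in which the bonds change; C1-C2 is half changed at 41% of that stretch; C1-N4 is half changed at 47% of that stretch.

Turn to C1 and its two neighbours, C2 and N4. 50% of the way along the stretch of the path in which the bonds change, the electronic energy at B3LYP-D3(BJ)/ma-def2-SVP (with p functions on hydrogen) in a conductor-like polarizable continuum model of water lies 6.3 kcal/mol above the minimum at the reactant end of the path; C1-N4 measures 1.81 Å (bond order 0.56), C1-C2 measures 1.85 Å (0.30), N4-Br3 measures 2.77 Å (0.06). The point at 50% of that stretch is not the path's end: its energy stands 49.1 kcal/mol above the minimum at the product end of the path. The step comes out with a -42.8 kcal/mol reaction energy at B3LYP-D3(BJ)/ma-def2-SVP (with p functions on hydrogen) in a conductor-like polarizable continuum model of water, in electronic energy, between the minima at the two ends of the path.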